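Which bonds have to be made and broken, by atom label, in `C/[CH:5]=[CH:7]/[CH-:3][N+:8]#[C:9]c1ccc(F)cc1>>C[C@H:5]1[CH:7]=[CH:3][N:8]=[C:9]1c1ccc(F)cc1`? The step drawn here, read from left to right, is a 1,5-electrocyclisation of a C-vinyl nitrile ylide. The new bond is C9-C5, and the drawing shows no bond broken outright. The reactant is an open chain: C5 carries a methyl group and one hydrogen and is double-bonded to C7, with the methyl group and C3 trans across that double bond; C3 carries one hydrogen and the formal negative charge; N8 carries the formal positive charge and is triply bonded to C9, which bears a para-fluorophenyl ring. C7-C5 drops to a single bond. C3-C7 rises to a double bond. The triple bond between N8 and C9 is drawn as a double bond on the product side. The product is a neutral molecule built on a five-membered ring of four carbons and one nitrogen. Its ring atoms run C5, C7, C3, N8, C9. C5 now holds four single bonds, to the methyl group, its hydrogen, C7 and C9, and is a stereocentre drawn as one enantiomer. Neither formal charge remains on the product side. Each reaction energy is taken between the reactant and the product, each at its lowest located minimum; the energies are electronic, in the gas phase; the geometries come from B3LYP-D3(BJ)/def2-SVP and stay the same at both levels. At M06-2X/def2-TZVP this step's reaction energy is -44.5 kcal/mol; at ωB97M-V/def2-TZVP it is -48.2 kcal/mol; the shift is -3.7 kcal/mol. Within the class, over 145 counted steps, the shift has a median of -3.9 kcal/mol, eight of ten from -4.3 kcal/mol to -3.1 kcal/mol; this step is among those counted and lies inside that span. Given a further step of the class, take 3.9 kcal/mol off the value at M06-2X/def2-TZVP, and the result estimates that step's reaction energy at ωB97M-V/def2-TZVP; 0.8 kcal/mol is the margin (how far that span reaches from its median); the margin is on the shift between the two levels alone, not on how accurate either level is. For this step the rule yields -44.5 kcal/mol less 3.9 kcal/mol, that is -48.4 kcal/mol, against -48.2 kcal/mol at ωB97M-V/def2-TZVP, a gap of 0.2 kcal/mol, inside the margin; if the 3.9 kcal/mol is left out, the gap comes to 3.7 kcal/mol.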